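How high is the barrier for this step, and how much does that number depend on the level of theory?

Start with the bonds, and read them off the reaction as drawn: `C1CC1[C:1]#[N+:3][O-:6].COB(OC)[C:5]#[CH:9]>>COB(OC)[c:5]1[o:6][n:3][c:1](C2CC2)[cH:9]1`. C1-C9 and O6-C5 are the two bonds that form. C1 carries the cyclopropyl ring and is drawn with a triple bond to N3, which holds O6. C5 carries the boron with its two methoxy groups and is drawn with a triple bond to C9. In the product, C1, N3, O6, C5 and C9 make up a ring of five atoms. As drawn, from left to right, this step is a 1,3-dipolar cycloaddition of a nitrile oxide to an alkyne.

The saddle point and the minima on both sides were optimised at B3LYP-D3(BJ)/def2-SVP, the geometry's own level. Every other level here is a single point on those structures. Two questions are open: what barrier does each level give for this saddle point, and how far does each one stand from the geometry's own level?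

The setting, unless another is named: electronic energy, B3LYP-D3(BJ)/def2-SVP, the gas phase, with a barrier measured from the separated molecules. For this saddle point the calculation yields a barrier of 5.4 kcal/mol at B3LYP-D3(BJ)/def2-SVP in the gas phase, in electronic energy, above the separated molecules. One single point on these structures brings a barrier of 4.2 kcal/mol at B3LYP-D3(BJ)/6-31G(d)//B3LYP-D3(BJ)/def2-SVP in the gas phase, in electronic energy, above the separated molecules. The next basis set in the series brings a barrier of 8.7 kcal/mol at B3LYP-D3(BJ)/def2-TZVP//B3LYP-D3(BJ)/def2-SVP in the gas phase, in electronic energy, above the separated molecules. A different functional with a different basis set brings a barrier of 11.6 kcal/mol at M06-2X/6-311+G(d,p)//B3LYP-D3(BJ)/def2-SVP in the gas phase, in electronic energy, above the separated molecules.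

The two ends of the path have a number of their own at each level. The step carries a -79.2 kcal/mol reaction energy at B3LYP-D3(BJ)/def2-SVP in the gas phase, in electronic energy, between the separate, relaxed molecules of the two sides. The single points, in the same order, start with a -82.0 kcal/mol reaction energy at B3LYP-D3(BJ)/6-31G(d)//B3LYP-D3(BJ)/def2-SVP in the gas phase, in electronic energy, between the separate, relaxed molecules of the two sides. Next stands a -72.3 kcal/mol reaction energy at B3LYP-D3(BJ)/def2-TZVP//B3LYP-D3(BJ)/def2-SVP in the gas phase, in electronic energy, between the separate, relaxed molecules of the two sides. The series closes with a -78.3 kcal/mol reaction energy at M06-2X/6-311+G(d,p)//B3LYP-D3(BJ)/def2-SVP in the gas phase, in electronic energy, between the separate, relaxed molecules of the two sides.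

Now set each barrier from a single point against the geometry's own level, in the same order. In electronic energy in the gas phase, the change from B3LYP-D3(BJ)/def2-SVP to B3LYP-D3(BJ)/6-31G(d)//B3LYP-D3(BJ)/def2-SVP lowers the barrier, counted from the separated molecules, by 1.2 kcal/mol. Then, in electronic energy in the gas phase, the change from B3LYP-D3(BJ)/def2-SVP to B3LYP-D3(BJ)/def2-TZVP//B3LYP-D3(BJ)/def2-SVP raises the barrier, counted from the separated molecules, by 3.3 kcal/mol. And in electronic energy in the gas phase, the change from B3LYP-D3(BJ)/def2-SVP to M06-2X/6-311+G(d,p)//B3LYP-D3(BJ)/def2-SVP raises the barrier, counted from the separated molecules, by 6.2 kcal/mol.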